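`C[NH:2][NH:7][C:4](C)(C)[CH2:9]C`

N2 bears a methyl group and the hydrogen H2, and its neighbour N7 bears one hydrogen and the carbon C4. C4 bears two methyl groups and an ethyl group, joined through its methylene carbon C9: `C[NH:2][NH:7][C:4](C)(C)[CH2:9]C>>C/[N:2]=[NH+:7]/[C-:4](C)C.C[CH3:9]`. This step is classed by the bonds that change in it: a carbon-hydrogen bond forms, a carbon-carbon bond breaks, a hydrogen-nitrogen bond breaks and a nitrogen-nitrogen single bond becomes a double bond; the other members are steps that start from one molecule, taken from a public data set and computed anew, that share this pattern. Of a structure only the changing bonds, and which of them have an atom in common, decide on membership; 10 non-hydrogen atoms is the largest member's size. The reactant, `C[CH2:9][C:4](C)(C)[NH:7][NH:2]C`, is one neutral molecule: two nitrogens joined by a single bond, with a methyl group at one end and a branched five-carbon group at the other. In this drawing H2 and C9 are separated by three atoms, N2, N7 and C4. N2-H2 breaks. C4-C9 breaks, and this parts the ethyl group from C4. C9-H2 forms, and the ethyl group with H2 on its methylene carbon is ethane, `CC`. The other product, `C/[N:2]=[NH+:7]/[C-:4](C)C`, has a new double bond between the two nitrogens. In it, N2 bears no hydrogen, N7 bears a formal positive charge, and C4, with two methyl groups, bears a formal negative charge. Both formal charges stand in this one molecule, which is neutral overall. Both barriers count from the minimum at the reactant end of the path, at B3LYP-D3(BJ)/def2-SVP in the gas phase, with geometries and harmonic frequencies of that level; in this class one molecule passes through the saddle point. At absolute zero the vibrations still hold energy, the zero-point energy; its change up to the saddle point corrects the electronic barrier. The electronic barrier of this step, 62.6 kcal/mol, becomes 57.2 kcal/mol with zero-point energy: the correction amounts to -5.4 kcal/mol. In the 51 steps counted for this class the median correction is -5.3 kcal/mol, four in five from -6.0 kcal/mol to -4.7 kcal/mol; this step's correction lies inside that range. With 5.3 kcal/mol taken off, the electronic barrier met the barrier with zero-point energy within 0.7 kcal/mol in at least four of five counted steps; the same serves for a further step of the class. Here: 57.3 kcal/mol with the median correction, 57.2 kcal/mol by the calculation: 0.1 kcal/mol apart, inside the margin.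

How often such an estimate holds was counted on some computed cases of the class; for further cases it may hold less often.

On the same geometries the more reliable ωB97M-V/def2-TZVP gives this step an electronic barrier of 71.3 kcal/mol.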